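The question is which bonds change in the step below, how high its barrier is, and what that barrier says for a next step of the same class. As drawn in `CO[B:6](OC)[CH2:3]/[CH:2]=[CH:9]\C.C=C[CH:7]=[O:4]>>C=C[C@@H:7]([C@@H:9](C)[CH:2]=[CH2:3])[O:4][B:6](OC)OC`, boron B6 carries two methoxy groups and the methylene carbon C3. C3 has two hydrogens and is bonded to C2, which has one hydrogen and a double bond to C9. C9 carries a hydrogen and a methyl group, and on that double bond C3 and the methyl group stand cis. The partner is propenal: C7 is its aldehyde carbon, with one hydrogen, a vinyl group and a double bond to O4.

The step drawn here, read from left to right, is an allylboration of an aldehyde.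

Two bonds form and one breaks. C9-C7 forms, joining the methyl-bearing end of the double bond to the aldehyde carbon. B6-O4 forms, joining boron to the aldehyde oxygen. C3-B6 breaks, which parts boron from its carbon. Three other bonds change order in the same step: C2-C3 rises to a double bond, C9-C2 drops to a single bond, and O4-C7 drops to a single bond. The two methoxy groups on B6, the methyl group on C9 and the vinyl group on C7 take no part: none of their bonds stands among those that change. At the saddle point the reacting atoms C9, C7, O4, B6, C3 and C2 form a ring of six atoms, a chair. What is new in the product is a pair of adjacent stereocentres at C7 and C9, a terminal vinyl group of C2 and C3 on C9, and a boron B6 that bears three oxygen atoms and no carbon.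

Geometries from B3LYP-D3(BJ)/def2-SVP; on them electronic energies in the gas phase, barriers from the complex of the two partners. A complex of the two molecules lies 9.8 kcal/mol below them at B3LYP-D3(BJ)/def2-SVP, and the saddle point 0.6 kcal/mol below them: counted from the separated molecules the barrier would be negative, so the barriers here count from the complex. One caution: in a basis of this size each partner borrows the other's basis functions once the two are close, which lowers the complex and the transition state by a few kcal/mol against the separated molecules (basis-set superposition). From B3LYP-D3(BJ)/def2-SVP to ωB97M-V/def2-TZVP this step's barrier goes from 9.2 kcal/mol to 13.0 kcal/mol: by +3.8 kcal/mol. Eight of ten of the 112 steps of its class computed alike show a move between +2.6 kcal/mol and +4.8 kcal/mol, with a median of +3.5 kcal/mol: this step lies inside that span. For a next step of this class computed alike: add the class's median to the barrier at B3LYP-D3(BJ)/def2-SVP and allow for 1.3 kcal/mol: in eight of ten or more of these steps the sum lay that near the barrier at ωB97M-V/def2-TZVP. This step's own sum, 12.7 kcal/mol, misses its barrier at ωB97M-V/def2-TZVP by 0.3 kcal/mol: within the allowance; taken as it is, the barrier at B3LYP-D3(BJ)/def2-SVP misses that at ωB97M-V/def2-TZVP by 3.8 kcal/mol; this step is itself among the 112 steps counted.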